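Which bonds have to be made and broken in `C[N-:4][N+:9]#[C:1]C(F)(F)F.c1coc([CH:2]=[O:3])n1>>C[N:4]1[N:9]=[C:1](C(F)(F)F)[O:3][C@@H:2]1c1ncco1`, and what does this step tell us about a further step of its class?

As drawn, from left to right, this step is a 1,3-dipolar cycloaddition of a nitrile imine to a carbonyl group.

C1-O3 and N4-C2 are the two bonds to be made; neither exists on the left. No pair of bonded atoms is parted. The O3-C2 bond drops to a single bond, and the C1-N9 bond, drawn as a triple bond on the left, is a double bond on the right.

The first reactant, the nitrile imine `C[N-:4][N+:9]#[C:1]C(F)(F)F`, is an open chain of three reacting atoms, C1, N9 and N4. N9 carries the formal positive charge and N4 the formal negative charge. A trifluoromethyl group stands on C1 and a methyl group on N4. The second reactant, `[O:3]=[CH:2]c1ncco1`, is an aldehyde. Its carbonyl carbon C2 bears one hydrogen and is attached to a five-membered aromatic ring containing one oxygen and one nitrogen, at the ring carbon lying between those two atoms.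

The product `C[N:4]1[N:9]=[C:1](C(F)(F)F)[O:3][C@@H:2]1c1ncco1` is a neutral molecule with a new five-membered ring, made up of N4, N9, C1, O3 and C2 in that order. In it, C1 bears the trifluoromethyl group and is bonded to O3 and N9. N4 bears the methyl group and is bonded to N9 and C2. C2 is a stereocentre, bearing hydrogen, O3, N4 and the aromatic ring, with the configuration given in the drawing.

The geometries come from B3LYP-D3(BJ)/def2-SVP and stay the same at both levels; the energies are electronic, in the gas phase; reaction energies are differences between the separate, relaxed molecules of the two sides.

The reaction energy of this step is -55.5 kcal/mol at M06-2X/def2-TZVP, -57.8 kcal/mol at ωB97M-V/def2-TZVP; the shift is -2.3 kcal/mol.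

For this class (67 counted steps), the shift has a median of -2.0 kcal/mol, eight of ten from -2.9 kcal/mol to -1.3 kcal/mol; this step, one of those counted, lies inside that span.

On a further step of the class, the class's rule gives that step's reaction energy at ωB97M-V/def2-TZVP as the one at M06-2X/def2-TZVP less 2.0 kcal/mol, usually to within 0.9 kcal/mol, that span's farthest reach from its median; the margin tells how well the one level can stand in for the other in this class, not how accurate either is.

On this step: -55.5 kcal/mol less 2.0 kcal/mol gives -57.5 kcal/mol; the value computed at ωB97M-V/def2-TZVP is -57.8 kcal/mol; the two values lie 0.3 kcal/mol apart, inside the margin.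

How often such an estimate holds was counted on some computed cases of the class; for further cases it may hold less often.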